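What does the step `N#CC[C:2]1=[CH:3][C:5](=O)[C@H:1]1C#N>>N#CC/[C:2]([CH:3]=[C:5]=O)=[CH:1]\C#N` do to its labelled atoms, and what barrier does it have in two kinds of calculation?

C5-C1 is the one bond that has to break, and no new bond between two atoms has to be made. As drawn, from left to right, this step is an electrocyclic ring opening of a cyclobutenone to a vinylketene. The reactant holds a four-membered ring of C1, C2, C3 and C5. C5 is the carbonyl carbon of the ring, joined to C3 and C1. C3 bears one hydrogen and a double bond to C2, and C2 carries a cyanomethyl group. C1, the drawn stereocentre, bears one hydrogen and a cyano group and stands between C2 and C5. Breaking C5-C1 opens the ring between the carbonyl carbon and the cyano-bearing carbon. C3-C2 drops to a single bond, while C5-C3 and C2-C1 each rise to a double bond. The product is an open chain: C5 now bears C3 and the oxygen through two cumulated double bonds, and C1 is an alkene carbon, its cyano group drawn on the same side of C2-C1 as the cyanomethyl group on C2.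

The geometries come from B3LYP-D3(BJ)/def2-SVP; the barriers, electronic energies in the gas phase, count from the minimum at the reactant end of the path. This step's barrier is 17.0 kcal/mol at B3LYP-D3(BJ)/def2-SVP and 15.6 kcal/mol at B3LYP-D3(BJ)/def2-TZVP: it moves by -1.4 kcal/mol. In its class the 127 steps computed alike have a median move of -1.4 kcal/mol; the middle eight tenths reach from -1.9 kcal/mol to -1.1 kcal/mol: this step lies inside that span. The barrier at B3LYP-D3(BJ)/def2-TZVP of a next step computed alike is estimated by its barrier at B3LYP-D3(BJ)/def2-SVP with the class's median added, give or take 0.5 kcal/mol: among the steps counted the allowance covered eight of ten or more. Before anything is added, this step's two barriers stand 1.4 kcal/mol apart; the class's median added gives a sum of 15.6 kcal/mol, 0.0 kcal/mol away: within the allowance. This step is one of the 127 steps counted.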